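The bonds to be made and broken can all be read from this drawing: `c1ccc([N-:5][N+:2]#[CH:8])cc1.COB(OC)[C:1]#[CH:6]>>COB(OC)[c:1]1[cH:8][n:2][n:5](-c2ccccc2)[cH:6]1`. As drawn, from left to right, this step is a 1,3-dipolar cycloaddition of a nitrile imine to an alkyne. Two bonds have to be made, C8-C1 and N5-C6, and no bond has to be broken. The nitrile imine `c1ccc([N-:5][N+:2]#[CH:8])cc1` is a chain of three atoms: C8, N2 and N5. C8 carries one hydrogen and a triple bond to N2, and N2 bears the formal positive charge. N5 bears the formal negative charge and a phenyl group. The alkyne `COB(OC)[C:1]#[CH:6]` has C1 and C6 joined by a triple bond. C6 carries one hydrogen, and C1 carries a boron atom with two methoxy groups on it. C8, the carbon end of the chain, bonds to the boron-bearing C1, and N5, the nitrogen end of the chain, bonds to the hydrogen-bearing C6. In the product `COB(OC)[c:1]1[cH:8][n:2][n:5](-c2ccccc2)[cH:6]1`, the atoms C1, C8, N2, N5 and C6 make up one ring of five atoms, and no formal charge is drawn. C8-N2 and C1-C6, each drawn as a triple bond in its reactant, are bonds of that ring in the product. C6 stands between the boron-bearing C1 and the phenyl-bearing N5. One level serves throughout, B3LYP-D3(BJ)/def2-SVP, and the energies are electronic; each barrier stands above the separated molecules; no structure was relaxed in a solvent model: each such model acts on the gas-phase geometries as they are. For this step the calculation gives a barrier of 3.2 kcal/mol in the gas phase and of 4.3 kcal/mol in a conductor-like polarizable continuum model of acetonitrile, a shift of +1.1 kcal/mol with the change of medium. Taking the 341 counted steps of the class together, the barrier shifts by a median of +2.1 kcal/mol, in eight of ten steps by +1.3 kcal/mol to +3.1 kcal/mol; this step, itself counted, lies below that span. Turning to a further step of this class, add 2.1 kcal/mol to its barrier in the gas phase to estimate the one in the conductor-like model of acetonitrile, in most cases within 1.0 kcal/mol (so far does the span reach from its median); the margin takes up the spread of the shift: how near a continuum model comes to a real solvent is another matter. With this step's own numbers the rule reads 3.2 kcal/mol plus 2.1 kcal/mol, or 5.3 kcal/mol; the calculation in the conductor-like model of acetonitrile gives 4.3 kcal/mol; the gap, 1.0 kcal/mol, lies inside the margin; without the 2.1 kcal/mol of the rule the gap is 1.1 kcal/mol; a step past the span's end nearer the median may still be inside the margin, which goes by the longer side.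

How often such an estimate holds was counted on some computed cases of the class; for further cases it may hold less often.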